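On the left of the step stand the alkene `N#C/[CH:1]=[CH:9]/Cl`, in which C1 bears a cyano group and C9 a chlorine atom, each of them also bearing one hydrogen, with the two substituents drawn trans across the C1-C9 double bond, and the peracid `C[C:5](=[O:2])[O:10][OH:7]`, in which C5 bears a methyl group, a doubly bound O2 and a singly bound O10, and O10 is joined to O7, the oxygen that carries H7. On the right stand the epoxide `N#C[C@@H:1]1[C@@H:9](Cl)[O:7]1` and acetic acid `C[C:5]([OH:2])=[O:10]`. The step drawn here, read from left to right, is an epoxidation of an alkene by a peracid (the Prilezhaev reaction). In the epoxide, the new bonds C1-O7 and C9-O7 close a three-membered ring, and C1-C9 drops to a single bond. C1 and C9 are stereocentres in the drawn epoxide. The O7-O10 bond breaks, and O7 passes from O10 to the two alkene carbons. The O7-H7 bond breaks as well, and H7 passes from O7 to O2, where the new bond H7-O2 makes O2 the hydroxyl oxygen of acetic acid. C5-O2 drops to a single bond, and O10-C5 rises to a double bond, which makes O10 the carbonyl oxygen. Reaction energies are differences between the separate, relaxed molecules of the two sides; only the level of the energy changes: the geometries are those of B3LYP-D3(BJ)/def2-SVP; the comparison is of electronic energies in the gas phase. From M06-2X/def2-TZVP to ωB97M-V/def2-TZVP this step's reaction energy goes from -47.6 kcal/mol to -45.1 kcal/mol: the reaction energy shifts by +2.5 kcal/mol. Over 503 counted steps of this class, the shift has its median at +3.1 kcal/mol; +2.5 kcal/mol to +3.8 kcal/mol holds eight of ten; among those counted, this step lies at the lower end of that span. With a further step of this class in hand, the class's rule gives its reaction energy at ωB97M-V/def2-TZVP as the one at M06-2X/def2-TZVP plus 3.1 kcal/mol; the margin is 0.7 kcal/mol (how far the span above reaches from its median); that margin is on the change of level alone. This step by the rule: -47.6 kcal/mol plus 3.1 kcal/mol comes to -44.5 kcal/mol; at ωB97M-V/def2-TZVP the calculation gives -45.1 kcal/mol, a gap of 0.6 kcal/mol, inside the margin.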